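Bonds to make and break in `C[C:1](C[C:7](=O)[NH:4]O)=[O:6]>>C[C:1]1([NH:4]O)C[C:7](=O)[O:6]1`: N4-C1 and C7-O6 are the new bonds, N4-C7 breaks, and C1-O6 drops to a single bond. Steps of two public data sets, computed anew, with the same pattern of forming, breaking and order-changing bonds between the same elements make up its class.

The reactant is a single open chain, a hydroxamic acid that also carries a ketone. Reading the drawing from the left: a methyl group, the ketone carbon C1 with its double bond to O6, one methylene group, then the carbonyl carbon C7 with N4 on it. C1 has three neighbours as drawn: the methyl carbon, the methylene carbon and O6. C7 also has three: the methylene carbon, its own carbonyl oxygen, which bears no label, and N4. N4 bears one hydrogen and a hydroxyl group, and both stay on it through the step. The methylene carbon is unlabelled, and none of its bonds changes. It is the single atom between C1 and C7. No formal charge appears on either side, and there is one molecule on each side of the arrow, with no second partner. At the saddle point the reacting atoms N4, C1, O6 and C7 form a ring of four atoms.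

New in the product is a four-membered lactone ring made of C1, O6, C7 and the methylene carbon. C1 now bears the methyl group and the nitrogen with its hydroxyl group, next to its two ring bonds. C7 keeps its carbonyl oxygen and now has O6 as its ring partner.

Electronic energies in the gas phase, barriers from the minimum at the reactant end of the path; both levels on geometries from B3LYP-D3(BJ)/def2-SVP. Between M06-2X/def2-TZVP and ωB97M-V/def2-TZVP this step's barrier moves by -2.2 kcal/mol: from 66.3 kcal/mol to 64.1 kcal/mol. Over 96 steps of the class, computed alike, that change has a median of -0.6 kcal/mol; its middle eight tenths run from -2.4 kcal/mol to +0.5 kcal/mol: this step lies inside that span. The barrier at M06-2X/def2-TZVP with the class's median added came within 1.8 kcal/mol of the barrier at ωB97M-V/def2-TZVP in eight of ten or more of these steps: allow for as much on a next step of the class. On this step itself 66.3 kcal/mol with the median added gives 65.7 kcal/mol, 1.6 kcal/mol from the 64.1 kcal/mol at ωB97M-V/def2-TZVP: within that allowance; with nothing added the two barriers lie 2.2 kcal/mol apart; this step is itself among the 96 steps counted.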